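Let us begin with what the forecaster could see: the structures, the bonds that change and the setting, and nothing at all of the calculation's numbers. We write the reaction on the board: `c1c(ccc(Cc2nc3c(n2CC2CCCCC2)c[c:1](c(c3)S(=O)(=O)CC)[Cl:7])c1)OCC.C[S-:6]>>c1c(Cc2n(CC3CCCCC3)c3c[c:1]([S:6]C)c(cc3n2)S(=O)(CC)=O)ccc(c1)OCC.[Cl-:7]`. The drawing shows an attack of an anionic nucleophile on an aromatic carbon that carries a halogen. C1 is a ring carbon bearing Cl7, and the neighbouring ring carbon bears the ethylsulfonyl group. The methanethiolate carries its negative charge on S6. C1-S6 forms and C1-Cl7 breaks.

Now we retell the reasoning. The forecaster reasoned that the ethylsulfonyl group would be the main activator, since it could take up the negative charge at the neighbouring ring position. It expected a single displacement through one transition state, with sulfur entering and chlorine leaving. The forecaster assumed that the two partners would be well bound in the gas phase, and that part of this binding would have to be given up at the transition state. It also reasoned that thiolate charge would be diffuse and less aggressive than that of an alkoxide, and that the ring would be disturbed. The forecaster concluded that these costs would set the barrier. The forecaster reasoned that the activated ring and the exothermic loss of chloride would let the leaving group depart somewhat early, so it expected C1-Cl7 to be clearly stretched at the transition state. It expected C1-S6 to stay well above its final length there.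

Now we turn to the numbers. The origin of both energies and geometries is OrbMol v2, which is a neural network potential. Throughout, counting starts at the two partners' complex, in gas-phase electronic energy. Overall, the step comes with a reaction energy of -34.4 kcal/mol from one end of the path to the other, where the products stay together as one complex. The calculation shows a barrier of 17.3 kcal/mol, and the blind forecast of 17.0 kcal/mol for the barrier lay 0.3 kcal/mol too low. The start is one located arrangement of the partners, in one conformer, which need not be the lowest.

We look next at the saddle point itself. GFN2-xTB gave both the charges and the Wiberg bond orders. The substrate has taken up electron density at the transition state, and the methanethiolate has given up electron density at the transition state. The computed structure shows C1-S6 with a bond order of 0.44 at the saddle point and C1-Cl7 with a bond order of 0.90.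

We take the distances one bond at a time. For the forming bond, the product side shows a C1-S6 separation of 1.78 Å in the path's last minimum, and the saddle point shows C1-S6 at 2.27 Å in the transition structure. The forecast of 2.22 Å for C1-S6 proved 0.05 Å too short. For the leaving chlorine, the reactant side has C1-Cl7 of length 1.73 Å at the reactant end, and the saddle point has a C1-Cl7 separation of 1.80 Å in the transition structure. The forecast of 2.03 Å for C1-Cl7 turned out 0.23 Å too long. The potential was fitted to ωB97M-V in def2-TZVPD. A shift fitted to DFT on related steps lowered the energy of the saddle point by three tenths of a kcal/mol.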